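A: Read the reactant `C[CH2:8][O:4][CH:5]1C[N:2]1N` as drawn. C5 is a carbon of a three-membered ring and bears an ethoxy group through O4. The ring nitrogen N2 is bonded to C5 and carries an amino group. C8 is the methylene carbon of the ethyl group, bonded to O4.

B: And the product `C[CH2:8][N:2](N)C[CH:5]=[O:4]`?

A: There the ethyl group sits on nitrogen and the three-membered ring is gone. Between the two drawings N2-C5 breaks, C8-O4 breaks and C8-N2 forms. C5-O4 rises to a double bond, giving an aldehyde.

B: So the reacting atoms are C8, O4, C5 and N2, and they make a ring of four atoms at the transition state. What would one anticipate from the drawings alone?

A: A forecaster who saw only the structures pictured one event in which the nitrogen lone pair attacks the ethyl carbon while the oxygen pushes into the ring carbon. The forecaster reasoned that a four-membered arrangement is poor for substitution at a saturated carbon and should make the barrier high. It reasoned that opening the small ring and the developing carbonyl group would work against that, so it expected a barrier that is high without being extreme.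

B: And on the two breaking bonds?

A: The forecaster thought the ring opening should be easy, helped by donation from the oxygen lone pair. It reasoned that the oxygen would need carbonyl character to act as a leaving group for the ethyl carbon. It therefore expected the ring bond to be further along than the ethyl-oxygen bond, with the ring bond stretched beyond the midpoint of cleavage and the ethyl-oxygen bond somewhat less extended.

B: Then to the geometry. What distances stand between the four atoms?

A: The calculation gives 1.51 Å for N2-C5 and 2.22 Å for C8-O4 and 2.26 Å for C8-N2 at the transition state.

B: How does the ring bond compare with what was forecast?

A: On the ring bond: the forecast of 2.08 Å for N2-C5 came out 0.57 Å too long. On the ethyl-oxygen bond: the forecast of 1.96 Å for C8-O4 came out 0.26 Å too short.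

B: Distances are one thing. How far has each bond come in bond order, and what kind of bond order is meant?

A: On the definitions: the bond orders are of Wiberg's kind, in the IAO basis and the charges are IAO charges, at B3LYP-D3(BJ)/def2-SVP on the data set's geometries. On the comparison of the two breaking bonds: the bond order of N2-C5 at the transition state, 0.82, is larger than that of C8-O4, 0.37.

B: As shares of the whole change?

A: On the ring bond and the ethyl-oxygen bond: N2-C5 stands at 15% of its change in bond order at the transition state, and C8-O4 stands at 62% of its change in bond order. On the new bond to nitrogen: C8-N2 stands at 37% of its change in bond order.

B: That speaks to the ranking of the two breaking bonds.

A: On these two bonds: the blind forecast that N2-C5 would be further along than C8-O4 at the transition state does not hold: at the transition state, C8-O4 is further along than N2-C5. Around the ethyl carbon, C8-O4 is further along than C8-N2 at the transition state.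

B: Has the oxygen taken up carbonyl character at that geometry, and what charge does it carry?

A: The calculation gives a C5-O4 bond order of 1.22 at the transition state. The charges there are -0.59 e on O4 and -0.09 e on C8.

B: Which side does the saddle point look like overall?

A: On the average: the three forming and breaking bonds have made 38% of their change in bond order on average. On its position: the saddle point is early.

B: Now the energies. State the conventions before any value.

A: For all that comes next, the level is B3LYP-D3/TZVP in the gas phase and the energies are given in electronic energy, unless something else is named; a barrier is counted from the reactant as the data set optimised it on its own. Bond orders and charges are ours, at B3LYP-D3(BJ)/def2-SVP on the geometries of the RGD1 data set; the energies are that set's own, at B3LYP-D3/TZVP; the set assigned the saddle point to this reaction with a trained classifier, and it reports no path followed from it at a DFT level. The data set lists this step in the opposite direction: the side told here as the reactant is the one that it lists as the product, and the barrier told here is counted from the data set's own energies of the saddle point and of that side.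

B: How high is the barrier?

A: The calculation gives a barrier in electronic energy at B3LYP-D3/TZVP in the gas phase (above the reactant as the data set optimised it on its own) that comes to 59.6 kcal/mol. On the barrier height: the blind forecast of 38.0 kcal/mol for the barrier in electronic energy at B3LYP-D3/TZVP in the gas phase (above the reactant as the data set optimised it on its own) came out 21.6 kcal/mol too low.

B: How do the two sides compare?

A: The calculation gives a -26.2 kcal/mol reaction energy in electronic energy at B3LYP-D3/TZVP in the gas phase (between the molecules of the two sides, each as the data set optimised it on its own).

B: And the way back?

A: For the back reaction the calculation gives an 85.7 kcal/mol reverse barrier in electronic energy at B3LYP-D3/TZVP in the gas phase (above the product as the data set optimised it on its own).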